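In the case under discussion, `Fc1ccccc1/[CH:5]=[CH:4]/[CH2:3][N:6]=[N+:2]=[N-:9]>>Fc1ccccc1[C@H:5]([N:9]=[N+:2]=[N-:6])[CH:4]=[CH2:3]`, the azide group sits on the methylene carbon C3, and C3 is bonded to C4 of an alkene whose other carbon, C5, bears an ortho-fluorophenyl group. As drawn, from left to right, this step is a [3,3]-sigmatropic shift of an allylic azide (Winstein rearrangement). The reactant is an open-chain azide: the chain C3, C4, C5 carries the azide at one end and the aromatic ring at the other, with the double bond drawn trans between C4 and C5. The fluorine stands on the ring carbon adjacent to the one bonded to C5. Within the azide, N6 is the nitrogen bonded to C3, N2 is the central nitrogen, and N9 is the terminal one. The product is an isomer of the reactant. Its C5 carries the aromatic ring, one hydrogen, N9 and the vinyl group made up of C4 and C3; these are four different groups, and C5 is drawn as a stereocentre with one configuration. C3 is a terminal methylene carbon bonded to no nitrogen, and N6 is the terminal nitrogen of the azide. On the product side, N9-C5 is the new bond, and N6-C3 is lost. C3-C4 rises to a double bond, and C4-C5 drops to a single bond. The geometries come from B3LYP-D3(BJ)/def2-SVP and stay the same at both levels; electronic energies in the gas phase are used throughout; reaction energies are differences between the reactant and the product, each at its lowest located minimum. At M06-2X/def2-TZVP this step's reaction energy is 3.5 kcal/mol; at ωB97M-V/def2-TZVP it is 2.5 kcal/mol; that is a shift of -1.0 kcal/mol. In this class, with 108 steps counted, the shift has its median at -0.7 kcal/mol; -1.0 kcal/mol to -0.1 kcal/mol holds eight of ten; this step, one of those counted, lies at the lower end of that span. With a further step of this class in hand, take 0.7 kcal/mol off its reaction energy at M06-2X/def2-TZVP to estimate the one at ωB97M-V/def2-TZVP, usually to within 0.6 kcal/mol (how far the span above reaches from its median); the margin tells how well the one level can stand in for the other in this class, not how accurate either is. For this step the rule yields 3.5 kcal/mol less 0.7 kcal/mol, that is 2.8 kcal/mol, where ωB97M-V/def2-TZVP gives 2.5 kcal/mol, a gap of 0.3 kcal/mol, inside the margin.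

How often such an estimate holds was counted on some computed cases of the class; for further cases it may hold less often.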